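Notes to self on one step. The forecaster saw only the drawn structures, the bonds that change, the level and the medium. It saw no number from the calculation: no energy, no distance, no bond order.

The step as drawn: `C[C@:2]1([CH:9]=O)[CH:1]=[CH:6][CH:7]=[C:8]1C1CCC1>>C[C:2]1=[CH:1][CH:6]=[CH:7][C@@:8]1(C1CCC1)[CH:9]=O`. The five-membered ring is all carbon: C2, C1, C6, C7 and C8. In the reactant C2 carries a methyl group and the formyl group through C9, and C8 carries the cyclobutyl group. The ring double bonds are C6-C1 and C8-C7. C2 and C8 are neighbours in the ring, so the formyl group moves to the adjacent carbon, and C2 is left with its methyl group.

As drawn, from left to right, this step is a [1,5]-sigmatropic shift of an acyl group around a cyclopentadiene ring.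

C9-C2 breaks and C9-C8 forms. In the drawing, C2-C1 rises to a double bond, C7-C6 rises to a double bond, C8-C7 drops to a single bond and C6-C1 drops to a single bond.

The forecaster pictured C9 bridging C2 and C8 while the five ring carbons shared a delocalized system. The forecaster reasoned that the carbonyl pi system of the formyl group could overlap with that ring system at the transition state. It expected this overlap to stabilize the transition state in a way a simple alkyl group could not. It expected that help to pull the barrier down. It pictured the two distances to C9 as roughly equal. It expected the breaking C9-C2 to be a bit shorter than the forming C9-C8. The forecaster reasoned that C8 would have to take on the formyl group beside its cyclobutyl group. It expected this to push the transition state a little toward the product side. It concluded that the structure should still be central.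

Now the calculation. For the energies, barriers are counted from the reactant at its lowest located minimum; unless something else is named they are given in electronic energy, in the gas phase, at ωB97M-V/def2-TZVP//B3LYP-D3(BJ)/def2-SVP.

The calculation gives a 28.8 kcal/mol barrier in electronic energy above the reactant at its lowest located minimum at ωB97M-V/def2-TZVP//B3LYP-D3(BJ)/def2-SVP in the gas phase. The blind forecast of 22.0 kcal/mol for the barrier in electronic energy above the reactant at its lowest located minimum at ωB97M-V/def2-TZVP//B3LYP-D3(BJ)/def2-SVP in the gas phase came out 6.8 kcal/mol too low.

For the step as a whole, the calculation has a reaction energy of -0.3 kcal/mol in electronic energy between the separate, relaxed molecules of the two sides at ωB97M-V/def2-TZVP//B3LYP-D3(BJ)/def2-SVP in the gas phase.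

Next, the saddle point itself. It carries a single imaginary frequency of 515i cm-1, and the path has a single stage.

The bond that breaks comes next, and the reactant has C9-C2 measuring 1.53 Å at the reactant end of the path. The optimised saddle point has C9-C2 measuring 1.91 Å at the transition state. The forecast of 2.15 Å for C9-C2 came out 0.24 Å too long.

On the other side of the migrating carbon, the same structure has C9-C8 measuring 1.92 Å. The forecast of 2.22 Å for C9-C8 came out 0.30 Å too long. The product has C9-C8 measuring 1.53 Å at the product end of the path. C9-C8 at the transition state, 1.92 Å, and C9-C2, 1.91 Å, are about the same.

On to the electrons: bond orders are Wiberg bond orders in the IAO basis and charges are IAO charges, at B3LYP-D3(BJ)/def2-SVP.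

The saddle point has a C9-C8 bond order of 0.41 at the transition state and a C9-C2 bond order of 0.42. Around the ring, it has a C2-C1 bond order of 1.31 and a C7-C6 bond order of 1.44. Beside them stand a C8-C7 bond order of 1.31 and a C6-C1 bond order of 1.44.

The migrating carbon appears as C9 with a charge of 0.28 e at the reactant end of the path and then as C9 with a charge of 0.27 e at the transition state.

How far have the two main bonds come? C9-C8 has covered 43% of the way to its product bond order, and C9-C2 has covered 56% of the way to its product bond order. On average the two forming and breaking bonds stand at 49% of their change in bond order, with a synchronicity of 0.87 at the transition state. For the motion at the saddle point, C9-C8 makes up 48% of the stretching of the two forming and breaking bonds in the imaginary mode, and C9-C2 makes up 52% of the stretching of the two forming and breaking bonds in the imaginary mode.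

On the position of the transition state along the path, the blind forecast that the transition state would be central holds: the saddle point is central.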